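The methoxymethyl member: `CC[N+:4](=[CH2:9])[O-:3].COCC[C:1]#[CH:5]>>CC[N:4]1[CH2:9][CH:5]=[C:1](CCOC)[O:3]1`. The 3-furyl member: `CC[N+:4](=[CH2:9])[O-:3].c1cc(C[C:1]#[CH:5])co1>>CC[N:4]1[CH2:9][CH:5]=[C:1](Cc2ccoc2)[O:3]1`. Each of the two reactions drawn here, read from left to right, is a 1,3-dipolar cycloaddition of a nitrone to an alkyne.

Both members start from the same nitrone, `CC[N+:4](=[CH2:9])[O-:3]`. Its N4 carries an ethyl group and a formal positive charge; N4 is doubly bonded to the methylene carbon C9 and singly bonded to O3, which carries the formal negative charge. The partner in each member is a terminal alkyne, in which the end carbon C5 bears a hydrogen and the inner carbon C1 bears a methylene group. In both members two bonds form, C9-C5 and O3-C1, and no bond breaks as drawn. C9-N4 drops to a single bond, and the triple bond C5-C1 drops to a double bond. The one group that is changed stands on the methylene attached to C1, so it is one atom removed from a carbon that gains a bond. In the methoxymethyl member, `COCC[C:1]#[CH:5]`, this group is an open chain ending in a methyl group on oxygen. In the 3-furyl member, `c1cc(C[C:1]#[CH:5])co1`, it is a furan ring, attached through a ring carbon that is not bonded to the ring oxygen. Each product, `CC[N:4]1[CH2:9][CH:5]=[C:1](CCOC)[O:3]1` and `CC[N:4]1[CH2:9][CH:5]=[C:1](Cc2ccoc2)[O:3]1`, is a neutral five-membered ring of O3, N4, C9, C5 and C1, with the ethyl group still on N4.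

For either member a barrier is the height above the separated molecules; the level B3LYP-D3(BJ)/def2-SVP and the gas phase apply to every barrier here; one set of geometries, from B3LYP-D3(BJ)/def2-SVP, serves both kinds of energy, and the harmonic frequencies come from there too; a gap is called only where it is larger than 1.0 kcal/mol; 298.15 K and 1 atm, ideal gas, are the conditions of the free energies; the free energy, unlike the electronic energy, counts that two separate molecules give up free motion to reach one saddle point. The methoxymethyl member's barrier stands at 8.9 kcal/mol and the 3-furyl member's at 5.8 kcal/mol in electronic energy; between the two lies a gap of 3.1 kcal/mol, the 3-furyl member being the lower. In free energy the calculation gives 22.3 kcal/mol for the methoxymethyl member and 20.1 kcal/mol for the 3-furyl member; the 3-furyl member's is the lower by 2.2 kcal/mol. With the change of the kind of energy the methoxymethyl member's barrier moves by +13.4 kcal/mol and the 3-furyl member's by +14.3 kcal/mol; with its sign, as the 3-furyl member's barrier less the methoxymethyl member's, the gap reads -3.1 kcal/mol and then -2.2 kcal/mol: a move of 0.9 kcal/mol. Over 264 counted pairs, made of 272 reactions of this class, by size, the median move is 13.4 kcal/mol for a barrier and 0.5 kcal/mol for a gap, and eight gaps of ten move by 0.9 kcal/mol or less; 181 of the pairs have a gap that is called in electronic energy: in free energy the order is kept in 162 of these, turned round in none and too close to call in 19; this pair is among those counted. For a further pair of this class, the gap in electronic energy carries over to free energy as it is, within 0.9 kcal/mol in eight cases of ten; a single barrier is another matter: its median move, 13.4 kcal/mol, is at least twice the gap's, 0.5 kcal/mol; what is counted is what the change of the kind of energy does to a pair's gap, not the error of the harmonic treatment. The gap of this pair moves by 0.9 kcal/mol, which lies within the 0.9 kcal/mol that covers eight cases of ten; the order of the two holds, with the 3-furyl member the lower in electronic energy as in free energy.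

How often such an estimate holds was counted on some computed cases of the class; for further cases it may hold less often.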